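`C1C(n2c3[cH:1][c:10]([c:2](cc3c(=O)c(c2)C(O)=O)[F:4])-[c:6]2[cH:7]c(nc(C)[c:8]2[CH3:3])C)C1`

A pyridine ring and a quinolone ring system are joined by a single bond between C6 of the pyridine and C10 of the quinolone in `C1C(n2c3[cH:1][c:10]([c:2](cc3c(=O)c(c2)C(O)=O)[F:4])-[c:6]2[cH:7]c(nc(C)[c:8]2[CH3:3])C)C1`. The quinolone consists of a benzene ring fused to a six-membered ring that holds a nitrogen atom and a ketone. On that second ring, a carboxylic acid sits on the carbon next to the ketone carbon, and a cyclopropyl group sits on the nitrogen. These three groups lie on the far side of the fused system, away from the bond that joins the two halves. On the pyridine, a methyl group sits on each carbon bonded to the ring nitrogen. Energies and geometries rest on OrbMol v2 (a neural network potential). The motion followed here involves the bond C10-C6, and no bond forms or breaks along the path, with start and end carrying the same drawing. What happens here is the passage of two joined aromatic rings through one plane. Of the four atoms beside the axis, C1 bears a hydrogen, C2 bears a fluorine, C7 bears a hydrogen and C8 bears a methyl group.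

The drawing leaves several questions open. Which edge of one ring meets which edge of the other at the crossing? How far does the angle between the two rings travel? Which contacts are the tightest on each edge? Does the axis stretch, and does the angle at C10 open? What does the crossing cost in energy, and do the two end forms differ?

At the saddle point C2 faces C7 and C1 faces C8. The passage with C2 facing C8 was not computed. The twist of one ring against the other goes from about 60° in the form it leaves to 1° at the saddle and to about 60° in the form it reaches. At the transition state the torsion C2-C10-C6-C8 comes to 179°. Where C2 passes C7, the nearest approach is F4···H7 at 1.92 Å. On the edge where C1 faces C8, the closest contact at the saddle point is H1···H3 at 1.89 Å. C10-C6 moves from 1.49 Å in the form it leaves to 1.51 Å at the saddle point and to 1.49 Å in the form it reaches. The angle C1-C10-C6 is 120° in the form it leaves, 122° at the saddle point and 121° in the form it reaches.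

Values are gas-phase electronic energy, counted from the first minimum. The path from one form to the other crosses a saddle point 12.5 kcal/mol above the start. The path started from one starting conformer. End minus start comes to 0.3 kcal/mol, and the two count as level. The potential was fitted to ωB97M-V/def2-TZVPD.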